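`[N-:5]=[N+:9]=[O:2].COC(OC)/[CH:3]=[CH:7]\C>>COC(OC)[C@H:3]1[N:5]=[N:9][O:2][C@H:7]1C`

`[N-:5]=[N+:9]=[O:2].C/[CH:7]=[CH:3]\CC#N>>C[C@H:7]1[O:2][N:9]=[N:5][C@H:3]1CC#N`

The pair shown is made of two reactions of a single class: each time, from left to right as drawn, a 1,3-dipolar cycloaddition of nitrous oxide to an alkene.

Both reactions begin with the same molecule, nitrous oxide, with its chain of atoms N5, N9 and O2, and in both its partner is an alkene whose double bond joins C3 and C7, with a methyl group on C7. On the left-hand side of the dimethoxymethyl member and of the cyanomethyl member stand these two separate molecules; on the right-hand side of each stands one molecule, with a ring of five atoms running C3, N5, N9, O2, C7. The right-hand side has two bonds that the left-hand side lacks: O2-C7 forms and N5-C3 forms. O2-N9 drops to a single bond, and so does C7-C3. The one thing changed from member to member is the group on C3. In the dimethoxymethyl member that group is a carbon bearing two methoxy groups and a hydrogen; in the cyanomethyl member it is a methylene bearing a cyano group. On the left-hand side the group sits directly on C3, an atom whose bonds change, and on the right-hand side it sits on the same atom, now a ring carbon next to N5 and C7.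

Either member's reaction energy is a difference between the separate, relaxed molecules of the two sides: right-hand side less left-hand side; neither kind of energy has structures of its own: structures and harmonic frequencies are those of B3LYP-D3(BJ)/def2-SVP; lower means more negative or less positive, and a lower member is named only where the two differ by more than 1.0 kcal/mol; the level B3LYP-D3(BJ)/def2-SVP and the gas phase are common to the four reaction energies; zero-point correction means adding, for each molecule, the energy that its harmonic vibrations keep at absolute zero.

In electronic energy the reaction energy of the dimethoxymethyl member is -10.7 kcal/mol and that of the cyanomethyl member -8.6 kcal/mol, so that the dimethoxymethyl member lies 2.1 kcal/mol lower.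

Taken in the zero-point-corrected energy, the reaction energy is -7.4 kcal/mol in the dimethoxymethyl member's case and -5.2 kcal/mol in the cyanomethyl member's; the dimethoxymethyl member's reaction energy is the lower of the two, by 2.2 kcal/mol.

On paper, the cyanomethyl member's reaction forwards and the dimethoxymethyl member's backwards add up to an exchange, whose energy is the cyanomethyl member's reaction energy less the dimethoxymethyl member's.

On going from electronic energy to the zero-point-corrected energy the reaction energy of the dimethoxymethyl member shifts by +3.3 kcal/mol, the one of the cyanomethyl member by +3.4 kcal/mol; with its sign, the difference is +2.1 kcal/mol before and +2.2 kcal/mol after the change, 0.1 kcal/mol apart.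

For 242 counted pairs from 211 reactions of the class, this change of the kind of energy shifts a reaction energy by 3.2 kcal/mol and the difference within a pair by 0.2 kcal/mol, median sizes; in eight pairs out of ten the difference changes by at most 0.3 kcal/mol; 177 pairs can be ranked in electronic energy, and in the zero-point-corrected energy the ranking is unchanged in 172, reversed in none and lost, as too close, in 5; this pair was itself counted for the class.

For a pair of the class that was not counted, the difference in electronic energy is kept as the estimate in the zero-point-corrected energy, with 0.3 kcal/mol either way covering eight cases out of ten; in 172 of the 177 ranked pairs the lower member stays the same; for a single reaction energy the median shift is 3.2 kcal/mol: at least twice a difference's 0.2 kcal/mol; what is measured is the change of the kind of energy, not the error of the harmonic treatment.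

In this pair the difference changes by 0.1 kcal/mol, within the rule's 0.3 kcal/mol; in electronic energy as in the zero-point-corrected energy, the lower reaction energy belongs to the dimethoxymethyl member.

How often such an estimate holds was counted on some computed cases of the class; for further cases it may hold less often.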